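Start with what you can read off the drawing, `C/[CH:2]=[C:8](/O)[C:6](=[O:3])[NH:9]N>>C[CH:2]([C:8](O)=[C:6]=[O:3])[NH:9]N`: a methyl group and one hydrogen on C2, a hydroxyl group on C8, and on C6 the carbonyl oxygen O3 and the nitrogen N9 of a hydrazide. What is called its class here: steps of two public data sets, computed anew, whose bonds form, break and change in order between the same elements and in the same pattern as this one's.

What is the molecule on the left? It is an enol and a hydrazide in one: the carbon-carbon double bond between C2 and C8 stands right next to the carbonyl carbon C6. N9 carries one hydrogen and a terminal amino group, and the nitrogen-nitrogen bond stays as it is. Is there a partner in this step? No: both sides hold the same atoms, and every hydrogen on the left stands on the same atom on the right. This is one molecule rearranging.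

Which bonds change, then? N9-C6 breaks and N9-C2 forms, and the nitrogen of the hydrazide passes from the carbonyl carbon to the other end of the double bond. In the same step C8-C2 drops to a single bond and C6-C8 rises to a double bond. O3 is drawn doubly bonded to C6 on both sides.

What is new on the right? It is a ketene: C6 bears two double bonds, to C8 and to O3, and nothing else, while the hydrazine unit now hangs on C2, beside its methyl group and its hydrogen.

What ring do the reacting atoms make at the saddle point? Four of the five labelled atoms form it there: N9, C2, C8 and C6. The bond C6-O3 lies outside it.

The geometries come from B3LYP-D3(BJ)/def2-SVP; the barriers, electronic energies in the gas phase, count from the minimum at the reactant end of the path. This step's barrier is 67.2 kcal/mol at M06-2X/def2-TZVP and 65.5 kcal/mol at ωB97M-V/def2-TZVP: it moves by -1.7 kcal/mol. The class's own record, 181 steps computed alike: a median move of -1.5 kcal/mol, eight of ten from -2.2 kcal/mol to -0.9 kcal/mol: this step lies inside that span. Add the class's median to a barrier at M06-2X/def2-TZVP: in eight of ten or more of these steps the sum lay within 0.7 kcal/mol of the barrier at ωB97M-V/def2-TZVP; on a next step of the class allow for as much. For this step the sum is 65.7 kcal/mol and the barrier at ωB97M-V/def2-TZVP 65.5 kcal/mol: 0.2 kcal/mol apart, within the allowance; with nothing added the two barriers lie 1.7 kcal/mol apart; this step is one of the 181 steps counted.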